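`CC(=O)[CH:3]=[N+:5]=[N-:8].CCC/[CH:1]=[CH:4]/C`

Let us put the ring of five atoms on the board, the reacting atoms in their order around it: C3, C4, C1, N8 and N5. Here is the step as drawn: `CC(=O)[CH:3]=[N+:5]=[N-:8].CCC/[CH:1]=[CH:4]/C>>CCC[C@H:1]1[N:8]=[N:5][C@@H:3](C(C)=O)[C@@H:4]1C`. The step drawn here, read from left to right, is a 1,3-dipolar cycloaddition of a diazo compound to an alkene.

We take the left side slowly. In the diazo compound `CC(=O)[CH:3]=[N+:5]=[N-:8]`, C3 carries one hydrogen and an acetyl group. C3 is joined by a double bond to N5, which bears the positive formal charge, and N5 is joined by a double bond to the terminal N8, which bears the negative formal charge. In the alkene `C/[CH:4]=[CH:1]/CCC`, C1 carries a propyl chain, C4 carries a methyl group, and a double bond joins the two carbons.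

Now the right side, `CCC[C@H:1]1[N:8]=[N:5][C@@H:3](C(C)=O)[C@@H:4]1C`. C3-C4 forms and N8-C1 forms, and these two new bonds close the ring. On the drawing, C3-N5 drops to a single bond and C4-C1 drops to a single bond. The ring as drawn has a double bond between N5 and N8, and it carries no formal charges. N5 gains no new neighbour: it stands between C3 and N8 on both sides of the arrow. Around the ring, the acetyl group sits on C3, next to the methyl group on C4, and the propyl chain sits on C1, next to N8.

We now want numbers along the path. Here the level is B3LYP-D3(BJ)/def2-SVP in the gas phase, energies are told in electronic energy and a barrier is measured from the complex of the two partners, save where something else is named. Bond orders are Wiberg bond orders in the IAO basis and charges are IAO charges.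

We look at C3 and C4, and at N8 and C1. 24% into the stretch of the path in which the bonds change, the electronic energy at B3LYP-D3(BJ)/def2-SVP in the gas phase stands at 19.9 kcal/mol above the complex of the two partners; C3-C4 is 2.41 Å long (bond order 0.17), N8-C1 is 2.33 Å long (0.18).

Where on this path does the transition state lie? 39% of the stretch of the path in which the bonds change lies before the transition state.

How high does it stand? For this transition state the calculation gives a 22.6 kcal/mol barrier at B3LYP-D3(BJ)/def2-SVP in the gas phase, in electronic energy, above the complex of the two partners, and beside it stands a 25.2 kcal/mol barrier at ωB97M-V/def2-TZVP//B3LYP-D3(BJ)/def2-SVP in the gas phase, in electronic energy, above the complex of the two partners.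

How far have the two forming bonds come there? The two forming bonds have made 35% of their change in bond order at the transition state, on average: by that measure (under 40% early, over 60% late) it is early; where it lies on the way, in per cent of the stretch, is another measure.

Along the path the bonds change in one stage.

We return to C3 and C4, and to N8 and C1. 100% into the stretch of the path in which the bonds change, the electronic energy at B3LYP-D3(BJ)/def2-SVP in the gas phase stands at 13.4 kcal/mol below the complex of the two partners; C3-C4 is 1.59 Å long (bond order 0.94), N8-C1 is 1.60 Å long (0.92). The point at 100% of that stretch is not the path's end: its energy stands 7.6 kcal/mol above the minimum at the product end of the path. For the whole step the calculation gives a reaction energy of -21.0 kcal/mol at B3LYP-D3(BJ)/def2-SVP in the gas phase, in electronic energy, between the minima at the two ends of the path. On the same geometries the more reliable ωB97M-V/def2-TZVP gives this step a reaction energy of -28.5 kcal/mol.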